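One step to keep for later: `C(C(C)(C)C)(OC[C@@H]1C(=O)C(=C[C@H](O1)OC(C)C)[C@@H](c1cc[cH:3][cH:8][c:9]1[N+](=O)[O-])O)=O.F[C:4](F)F>>F[C:4](F)(F)[C@H:8]1[CH:3]C=CC(=[C:9]1[N+]([O-])=O)[C@H](C1=C[C@H](O[C@@H](C1=O)COC(C(C)(C)C)=O)OC(C)C)O`.

The forecaster pictured the trifluoromethyl radical attacking ring carbon C8 next to the nitro-bearing C9. In kind, the step is an addition of a small carbon radical to a carbon of a six-membered aromatic ring.

From the drawing alone: C8-C4 forms, and C8 in the product carries the trifluoromethyl group and one hydrogen. C9 keeps the nitro group, and the unpaired electron is drawn at C3. C3-C8 and C8-C9 each drop to a single bond in the drawn product.

The forecaster expected the unpaired electron to spread over the remaining ring positions. It expected the strong new carbon-carbon bond to make the step clearly exothermic. An early transition state with a long forming bond should result.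

For the height, the forecaster thought the radical very reactive and electrophilic. It assumed a small intrinsic barrier toward simple arenes. The forecaster judged that the nitro group would weaken the polar help this radical normally gets at the saddle point. The barrier should then rise a little compared with benzene. The electron-poor ortho carbon should add a further cost. Spin left at C9 should reach into the nitro group and offset part of that penalty; the forecaster mistakenly also counted on spin at the carbon bearing the side chain, but that carbon is meta to C8, and the spin lies ortho and para to C8. Dispersion and electrostatic attraction should also lower the transition state against the separated pair, through contacts of the fluorines with the ring, nitro group or hydroxyl group.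

For the geometry, the forecaster reasoned that the deactivated ring would make the transition state slightly later than for benzene. It judged the forming C8-C4 bond accordingly.

Now the calculation. Behind the energies and structures stands OrbMol v2, a neural network potential. Barriers count from the isolated molecules, in gas-phase electronic energy.

The height comes first: the step has a barrier that comes to 3.0 kcal/mol. The blind forecast of 3.5 kcal/mol for the barrier lies 0.5 kcal/mol over the calculated value. One starting conformer lies behind the barrier.

For the overall step, the calculation shows a reaction energy of -22.7 kcal/mol between the isolated, relaxed molecules of the two sides.

Then the geometry, ring bonds first. The reactant has C3-C8 of length 1.38 Å at the path's start and a C8-C9 distance of 1.38 Å at the path's reactant end. The transition state has C3-C8 measuring 1.41 Å at the transition state and a C8-C9 distance of 1.41 Å in the transition state. The product has C3-C8 at 1.50 Å at the product end, a C8-C9 distance of 1.50 Å at the end of the path and a C8-C4 distance of 1.54 Å at the product end of the path.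

The new bond at the saddle point is the last item, with C8-C4 measuring 2.21 Å in the transition state. The guess of 2.30 Å for C8-C4 is 0.09 Å longer than the calculated value. The potential was trained to match ωB97M-V with def2-TZVPD. To agree with DFT on similar steps, the energy of the separated reactants was raised by four tenths of a kcal/mol.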